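Question: for the addition of `[CH2:9]=[CH:3]C#N` to `CC[C:6]1=[CH:4][CH:7]=[CH:5]C1`, describe the step from its structures and state what barrier each level of theory assigns to its saddle point.

Answer. The bonds change within a ring of six reacting atoms at the saddle point: C6, C4, C7 and C5 come from the ethyl-substituted cyclopentadiene `CC[C:6]1=[CH:4][CH:7]=[CH:5]C1`, and C3 and C9 come from the alkene `N#C[CH:3]=[CH2:9]`. C6 bears the ethyl group, and C3 bears the cyano group, while C9 is the methylene end of the alkene. Two bonds form. C6-C9 forms between the ethyl-bearing carbon and the methylene end. C5-C3 forms between the unsubstituted end of the diene and the cyano-bearing carbon. Inside the diene, C6-C4 drops to a single bond and C7-C5 drops to a single bond, and C4-C7 rises to a double bond. In the alkene, C9-C3 drops to a single bond. The outcome is the bicyclic product `CC[C@@:6]12C[C@@H:5]([CH:7]=[CH:4]1)[C@@H:3](C#N)[CH2:9]2`, in which the ethyl group stands at the bridgehead C6 and the cyano group on C3, next to the other bridgehead C5. The transition state has the endo shape.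

What remains open is a matter of energy. How high does the saddle point lie above the two separate molecules? What does each of the other levels give for it, when the saddle point and the minima on both sides are kept as they were optimised? By how much does each of those values differ from that of the geometry's own level?

The convention comes before any value: the level is B3LYP-D3(BJ)/def2-SVP in the gas phase and the energies are given in electronic energy, unless something else is named; a barrier is counted from the separated molecules.

For the barriers, the barrier in electronic energy above the separated molecules in the gas phase, always with the saddle point and the minima on both sides as optimised at B3LYP-D3(BJ)/def2-SVP, comes to 8.9 kcal/mol at B3LYP-D3(BJ)/def2-SVP, 17.8 kcal/mol at B3LYP/6-31G(d), 8.1 kcal/mol at B3LYP-D3(BJ)/6-31G(d), 12.2 kcal/mol at B3LYP-D3(BJ)/def2-TZVP, 11.4 kcal/mol at M06-2X/6-311+G(d,p) and 12.4 kcal/mol at ωB97X-D/def2-SVP.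

The reaction energies belong to a paragraph of their own. The geometry's own level yields a -28.0 kcal/mol reaction energy in electronic energy between the separate, relaxed molecules of the two sides at B3LYP-D3(BJ)/def2-SVP in the gas phase. A single point gives a -19.9 kcal/mol reaction energy in electronic energy between the separate, relaxed molecules of the two sides at B3LYP/6-31G(d)//B3LYP-D3(BJ)/def2-SVP in the gas phase. With the dispersion term in the name of the level, the result is a -28.7 kcal/mol reaction energy in electronic energy between the separate, relaxed molecules of the two sides at B3LYP-D3(BJ)/6-31G(d)//B3LYP-D3(BJ)/def2-SVP in the gas phase. Next stands a -21.8 kcal/mol reaction energy in electronic energy between the separate, relaxed molecules of the two sides at B3LYP-D3(BJ)/def2-TZVP//B3LYP-D3(BJ)/def2-SVP in the gas phase. Then comes a -31.1 kcal/mol reaction energy in electronic energy between the separate, relaxed molecules of the two sides at M06-2X/6-311+G(d,p)//B3LYP-D3(BJ)/def2-SVP in the gas phase. The remaining entry is a -35.2 kcal/mol reaction energy in electronic energy between the separate, relaxed molecules of the two sides at ωB97X-D/def2-SVP//B3LYP-D3(BJ)/def2-SVP in the gas phase.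

Now the shifts of the barrier against the geometry's own level, in the same order of levels. Going from B3LYP-D3(BJ)/def2-SVP to B3LYP/6-31G(d)//B3LYP-D3(BJ)/def2-SVP, in electronic energy in the gas phase, raises the barrier, counted from the separated molecules, by 8.9 kcal/mol. Going from B3LYP-D3(BJ)/def2-SVP to B3LYP-D3(BJ)/6-31G(d)//B3LYP-D3(BJ)/def2-SVP, in electronic energy in the gas phase, moves the barrier, counted from the separated molecules, by 0.7 kcal/mol, which counts as about the same. Going from B3LYP-D3(BJ)/def2-SVP to B3LYP-D3(BJ)/def2-TZVP//B3LYP-D3(BJ)/def2-SVP, in electronic energy in the gas phase, raises the barrier, counted from the separated molecules, by 3.3 kcal/mol. Going from B3LYP-D3(BJ)/def2-SVP to M06-2X/6-311+G(d,p)//B3LYP-D3(BJ)/def2-SVP, in electronic energy in the gas phase, raises the barrier, counted from the separated molecules, by 2.6 kcal/mol. Going from B3LYP-D3(BJ)/def2-SVP to ωB97X-D/def2-SVP//B3LYP-D3(BJ)/def2-SVP, in electronic energy in the gas phase, raises the barrier, counted from the separated molecules, by 3.5 kcal/mol.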